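At the reactant end of the path no bond has started to change, and the step as a whole is drawn as `CC(=O)c1ccc([Se@@:8](=[O:4])[C@@H:7](C)[CH3:1])cc1>>CC(=O)c1ccc([Se:8][OH:4])cc1.C[CH:7]=[CH2:1]`. As drawn, from left to right, this step is a selenoxide syn elimination. One molecule stands on the left, the reactant `CC(=O)c1ccc([Se@@](=O)C(C)C)cc1`, and two stand on the right, `CC(=O)c1ccc([Se]O)cc1`, which holds the selenium, and `C=CC`, which is propene.

In the reactant, selenium Se8 carries three groups as drawn: oxygen O4, joined to it by a double bond; a benzene ring; and the carbon C7. C7 bears one hydrogen, an unlabelled methyl group and the labelled methyl carbon C1, so the alkyl group on Se8 is an isopropyl group. One of the three hydrogens on C1 is H1, the atom that moves in this step. The benzene ring carries an acetyl group para to Se8, and that group is drawn alike on both sides of the reaction. No formal charge is drawn on any atom of the reactant or of the products.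

Three bonds are drawn as forming or breaking. H1-O4 forms, and it is the one new bond of the step. H1-C1 breaks, which takes H1 from the methyl carbon over to oxygen. C7-Se8 breaks as well, and this parts the three-carbon fragment from selenium. C1-C7 rises to a double bond, and the fragment leaves as propene, in which C1 has two hydrogens and C7 keeps its hydrogen and its methyl group. O4 stays on Se8, now drawn with a single bond to selenium and carrying H1, and the benzene ring with its acetyl group stays on Se8 too.

The groups at the reacting atoms, then, are these: on Se8 the benzene ring with its para acetyl group, on C7 a methyl group and a hydrogen, on C1 two hydrogens besides H1, and on O4 nothing besides selenium until H1 arrives.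

A bond's progress is the share made of its change in Wiberg bond order from end to end of the path; the energies, electronic, in the gas phase, at B3LYP-D3(BJ)/def2-SVP, count from the minimum at the reactant end of the path. The barrier comes to 17.1 kcal/mol, the reaction energy to -5.2 kcal/mol. The saddle point has H1-O4 at 1.34 Å (bond order 0.36), H1-C1 at 1.29 Å (bond order 0.53) and C7-Se8 at 2.56 Å (bond order 0.39). At the saddle point the three forming and breaking bonds have come 47% of their way on the mean; its class, 78 steps computed alike, has a median of 46%, with eight of ten from 44% to 48%: this step lies at the upper edge of that span, within a point of its end. Cut in two at their median reaction energy, -6.5 kcal/mol, these steps stand so: the more downhill half has its saddle points at a median of 46%, the other half at 47%: within a point of each other: in this class the two halves do not part; this step is of the less downhill half. Taken class by class, 167 classes computed alike: the classes' saddle points lie at a median of 26% in the third with the most downhill median reaction energies (-107.9 kcal/mol to -35.0 kcal/mol), 39% in the middle third, 51% in the third at the uphill end (-7.8 kcal/mol to +38.4 kcal/mol); this step's class, at -6.5 kcal/mol, belongs to the last third; for related steps textbooks know this direction, the more downhill the earlier the saddle point, as the Hammond postulate. Within 2 points of the median of this step's class: there lie eight of ten or more of its steps, and so much a next step of the class has to allow for. B3LYP-D3(BJ)/def2-SVP puts this step's barrier too low: on the same geometries ωB97M-V/def2-TZVP gives 25.5 kcal/mol.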